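Problem. An oxime with a quaternary carbon next to its carbon-nitrogen double bond rearranges by handing one methyl group to nitrogen: `CC[C:2](C)(/[CH:5]=[N:6]/O)[CH3:4]>>CC/[C:2](C)=[CH:5]\[N:6](O)[CH3:4]`. How high is the barrier, and which of the two bonds to the migrating methyl carbon is further along at the transition state? What follows is electronic energy at B3LYP-D3/TZVP in the gas phase wherever nothing else is named, with each barrier counted from the reactant as the data set optimised it on its own. Bond orders and charges are ours, at B3LYP-D3(BJ)/def2-SVP on the geometries of the RGD1 data set; the energies are that set's own, at B3LYP-D3/TZVP; the set assigned the saddle point to this reaction with a trained classifier, and it reports no path followed from it at a DFT level.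

Solution. Read the structures as drawn. In the reactant, C2 is a quaternary carbon that carries an ethyl group, two methyl groups and the oxime carbon C5. One of those methyl groups is C4. C5 is double-bonded to N6, and N6 bears the hydroxyl group. In the product, C4 sits on N6, which keeps its hydroxyl group, and the double bond now lies between C2 and C5. So two bonds to the methyl carbon trade places: C4-C2 breaks and C4-N6 forms. In the drawn structures C2-C5 rises to a double bond and N6-C5 drops to a single bond.

What kind of transition state does that ask for? The reacting atoms are C4, C2, C5 and N6, and they form a ring of four atoms, with the methyl carbon held between the carbon it belongs to in the reactant and the nitrogen it belongs to in the product.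

How tightly is the methyl group held at the saddle point? The geometry there shows 2.11 Å for C4-N6 and 2.52 Å for C4-C2 at the transition state.

Which of the two bonds has changed by the greater share? To speak of shares a definition is needed: bond orders are Wiberg bond orders in the IAO basis and charges are IAO charges, at B3LYP-D3(BJ)/def2-SVP on the data set's geometries. The calculation finds C4-C2 with a bond order of 0.37 at the transition state and C4-N6 with a bond order of 0.46. On each bond's share: C4-C2 has made 63% of its change in bond order, and C4-N6 has made 45% of its change in bond order. The comparison is this: at the transition state, C4-C2 is further along than C4-N6.

What of the two bonds in the backbone of the ring? There the calculation gives C2-C5 with a bond order of 1.33 at the transition state and N6-C5 with a bond order of 1.56.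

Where does the saddle point stand between the two sides as a whole? By the bond orders, the transition state is central.

How high is the climb? The calculation gives a 92.9 kcal/mol barrier in electronic energy at B3LYP-D3/TZVP in the gas phase (above the reactant as the data set optimised it on its own).

How do the two sides compare in energy? The calculation gives a reaction energy of 15.7 kcal/mol in electronic energy at B3LYP-D3/TZVP in the gas phase (between the molecules of the two sides, each as the data set optimised it on its own).

And the way back? For that direction it gives a reverse barrier of 77.2 kcal/mol in electronic energy at B3LYP-D3/TZVP in the gas phase (above the product as the data set optimised it on its own).

The answer: a barrier of 92.9 kcal/mol in electronic energy at B3LYP-D3/TZVP in the gas phase (above the reactant as the data set optimised it on its own); C4-C2 further along than C4-N6 at the transition state.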